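Formyl member: `C/[N+:5]([CH2-:4])=[CH:3]\C#N.C[C:9](C=O)=[CH2:8]>>C[N:5]1[CH2:4][C@:9](C)(C=O)[CH2:8][C@H:3]1C#N`

Acetyl member: `C/[N+:5]([CH2-:4])=[CH:3]\C#N.CC(=O)[C:9](C)=[CH2:8]>>CC(=O)[C@@:9]1(C)[CH2:4][N:5](C)[C@H:3](C#N)[CH2:8]1`

The two reactions shown share their class: either one, taken from left to right as drawn, is a 1,3-dipolar cycloaddition of an azomethine ylide to an alkene.

Same in both members: the left-hand side pairs the ylide, with a methyl group on N5, a cyano group on C3 and a methylene end at C4, with an alkene whose C8 is a methylene end and whose C9 bears a methyl group. The ylide carries a positive formal charge on N5 and a negative one on C4. The right-hand side of each member is a single molecule built on a five-membered ring of N5, C4, C9, C8 and C3, with no formal charges. New on the right, for both members: C3-C8 forms and C4-C9 forms. Gone on the right are two double bonds: C3-N5 drops to a single bond, and C8-C9 drops to a single bond. C9 ends up as a ring carbon with four carbon neighbours. The changed group: the formyl member has a formyl group on C9, the acetyl member an acetyl group. On both sides of each reaction that group is bonded directly to C9, an atom whose bonds change. The actual swap is on the carbonyl carbon next to C9: a hydrogen in the formyl member, a methyl group in the acetyl member.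

Lower means further towards the negative; at 1.0 kcal/mol or less apart, two reaction energies are too close to call; structures are not part of the comparison: reactants and products are those optimised at B3LYP-D3(BJ)/def2-SVP for both levels; the four reaction energies are electronic energies, computed for the gas phase; a reaction energy is, for both members, the difference between the separate, relaxed molecules of the two sides, left-hand side subtracted from right-hand side.

The reaction energies at B3LYP-D3(BJ)/def2-SVP are -52.2 kcal/mol (the formyl member) and -53.5 kcal/mol (the acetyl member), so that the acetyl member lies 1.3 kcal/mol lower.

For the reaction energy at B3LYP-D3(BJ)/def2-TZVP the calculation returns -45.8 kcal/mol for the formyl member and -47.1 kcal/mol for the acetyl member; the two differ by 1.3 kcal/mol, with the acetyl member the lower.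

Subtracting the formyl member's reaction energy from the acetyl member's gives the energy of a formal exchange: the acetyl member's reaction forwards, the formyl member's backwards.

Between B3LYP-D3(BJ)/def2-SVP and B3LYP-D3(BJ)/def2-TZVP the shifts in reaction energy are +6.4 kcal/mol for the formyl member, +6.4 kcal/mol for the acetyl member: the difference stays at -1.3 kcal/mol, the same to the tenth.

For 381 pairs from 354 reactions of the class, the median shift of a reaction energy is 6.7 kcal/mol in size, the median change of a difference 0.5 kcal/mol; eight in ten differences change by 1.1 kcal/mol or less; of 298 pairs with a lower member at B3LYP-D3(BJ)/def2-SVP, that member is still the lower at B3LYP-D3(BJ)/def2-TZVP in 260, the other one in none, and the call is too close in 38; that count includes this pair.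

Given a further pair from this class, the difference at B3LYP-D3(BJ)/def2-TZVP can be put equal to the one at B3LYP-D3(BJ)/def2-SVP, a rule that is off by 1.1 kcal/mol or less eight times out of ten; the ranking is kept in 260 of 298 ranked pairs; for a single reaction energy the median shift is 6.7 kcal/mol, two times the difference's 0.5 kcal/mol or more; agreement between the two settings is counted; the accuracy of either level is a separate matter.

In this pair the difference is the same to the tenth at both settings, within the rule's 1.1 kcal/mol; and the acetyl member keeps the lower reaction energy from B3LYP-D3(BJ)/def2-SVP to B3LYP-D3(BJ)/def2-TZVP.

How often such an estimate holds was counted on some computed cases of the class; for further cases it may hold less often.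

With the geometries unchanged, a better level, ωB97M-V/def2-TZVP, gives reaction energies of -60.8 kcal/mol for the formyl member and -62.1 kcal/mol for the acetyl member.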